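The bonds to be made and broken are read from the drawn reaction: `O=c1o[cH:6][cH:8][cH:7][c:9]1Cl.c1ccc([C:2]#[CH:3])nc1>>O=C1O[C@H:6]2[CH:8]=[CH:7][C@:9]1(Cl)[CH:3]=[C:2]2c1ccccn1`. The step drawn here, read from left to right, is a Diels-Alder reaction of a 2-pyrone with an alkyne. Two bonds form, C9-C3 and C6-C2, and none breaks outright; every other change is a change of bond order.

One molecule is the pyrone, a six-membered ring of five carbons and one oxygen. Round the ring run the ring oxygen, C6, C8, C7, C9 and the carbonyl carbon, which closes the ring back to the oxygen. C6, C8 and C7 each bear one hydrogen, and C9 bears a chlorine atom. Written with localised bonds, the ring has double bonds at C8-C6 and C9-C7 and a single bond at C7-C8.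

The other molecule is a terminal alkyne. C3 bears a hydrogen, and C2 bears a pyridine ring, attached through the ring carbon next to the ring nitrogen.

C9 and C6 stand at the two ends of the chain C9, C7, C8, C6. C3 bonds to C9, so the chlorine-bearing ring carbon is joined to the hydrogen-bearing end of the alkyne. C2 bonds to C6, so the ring carbon bearing the oxygen is joined to the pyridine-bearing end. Within the chain, C8-C6 drops to a single bond, C9-C7 drops to a single bond, and C7-C8 rises to a double bond. C3-C2, a triple bond in the alkyne, drops to a double bond.

New in the product is a carbocycle through C6, C8, C7, C9, C3 and C2, bridged across C6 and C9 by the ester link of the pyrone. C6 now bears its hydrogen, the ring oxygen, C8 and C2; C9 bears the chlorine, the carbonyl carbon, C7 and C3, and both are drawn as stereocentres.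

In this class two molecules meet at the saddle point; level, geometries and harmonic frequencies: B3LYP-D3(BJ)/def2-SVP; ideal gases, 298.15 K, 1 atm each; barriers count from the separated molecules. From electronic to Gibbs free energy a barrier adds three changes: zero-point energy, thermal enthalpy, and entropy times minus the temperature. A correction of +13.5 kcal/mol leads from 14.0 kcal/mol in electronic energy to 27.5 kcal/mol in free energy. By itself the entropy term is +13.2 kcal/mol: two molecules that moved freely are one unit at the saddle point, and that motion is now vibration. 157 reactions of the class are counted: their median correction is +13.5 kcal/mol, and four of five run from +12.4 kcal/mol to +14.8 kcal/mol; here it lies inside that range. For a further reaction of the class: its electronic barrier plus 13.5 kcal/mol, margin 1.3 kcal/mol: enough in at least four of five counted reactions. For this reaction the sum is 27.5 kcal/mol, the computed barrier 27.5 kcal/mol: a gap of 0.0 kcal/mol, inside the margin.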